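Bonds to account for in `COC(=O)[C@H:4]1[CH2:3][C:2](=O)[O:9]1>>COC(=O)[CH:4]=[O:9].O=[C:2]=[CH2:3]`: C3-C4 breaks and O9-C2 breaks. As drawn, from left to right, this step is a [2+2] cycloreversion of a beta-lactone to a ketene and a carbonyl compound. The reactant `COC(=O)[C@H:4]1[CH2:3][C:2](=O)[O:9]1` is a four-membered lactone, its ring made of C4, C3, C2 and O9. C2 is the carbonyl carbon of that lactone, with a second oxygen drawn double to it, and C3 is a methylene carbon between C2 and C4. C4 carries one hydrogen and a methyl ester group, and it is a stereocentre as drawn. One product is `COC(=O)[CH:4]=[O:9]`, methyl glyoxylate, where C4-O9 rises to a double bond and C4 is an aldehyde carbon. The other is `[CH2:3]=[C:2]=O`, where C3-C2 rises to a double bond and C2 holds two double bonds, one to C3 and one to its oxygen. Each barrier stands above the reactant at its lowest located minimum; every barrier here is an electronic energy at B3LYP-D3(BJ)/def2-SVP; every structure stays as optimised in the gas phase; a solvent model changes the energy alone. From a conductor-like polarizable continuum model of acetonitrile to the SMD (solvation model based on density) continuum model of acetonitrile this step's barrier goes from 56.1 kcal/mol to 56.7 kcal/mol, a shift of +0.6 kcal/mol with the change of model. With 167 steps of this class counted, a median shift of +0.5 kcal/mol is found, and a span of +0.3 kcal/mol to +0.8 kcal/mol for eight of ten; this step, itself counted, lies within that span. As for a further step of this class, the barrier in the SMD model of acetonitrile is estimated as the one in the conductor-like model of acetonitrile plus 0.5 kcal/mol, the margin being 0.3 kcal/mol, the farthest that the span runs from its median; such a margin leaves each model's own error aside; with 0.3 kcal/mol of margin on 0.5 kcal/mol, eight cases of ten share the sign of the shift, while its size runs from +0.3 kcal/mol to +0.8 kcal/mol. Taking this step as the case, 56.1 kcal/mol plus 0.5 kcal/mol is 56.6 kcal/mol; in the SMD model of acetonitrile the calculation finds 56.7 kcal/mol; the two lie 0.1 kcal/mol apart, inside the margin; without the 0.5 kcal/mol of the rule the gap is 0.6 kcal/mol.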